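`c1cc([C:8](c2ccncc2)=[O+:1][O-:3])ccn1.[NH3:7]`

C8 carries two pyridine rings and O1, and the step as drawn is `c1cc([C:8](c2ccncc2)=[O+:1][O-:3])ccn1.[NH3:7]>>c1cc([C:8](c2ccncc2)([O:1][OH:3])[NH2:7])ccn1`. The step drawn here, read from left to right, is an addition of an N-H bond across a carbonyl oxide.

Each pyridine ring has six ring atoms, one of them a nitrogen, and the two rings are alike as drawn. Each one is joined to the central carbon through the ring carbon para to its nitrogen. On the left, C8 has three neighbours: the two ring carbons and O1, with a double bond to O1. O1 bears a formal plus charge. O3 is bound to O1 alone, bears a formal minus charge and has no hydrogen. The other molecule on the left is ammonia, with N7 carrying three hydrogens, H7 among them.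

The right side is one neutral molecule, with no formal charges anywhere. C8 has four neighbours there: the two ring carbons, N7 as an amino group, and O1 as the inner oxygen of a hydroperoxy group, whose outer oxygen O3 bears the former H7. Two bonds are new on this side: C8-N7 forms between the central carbon and the ammonia nitrogen, and O3-H7 forms at the end of the oxygen chain. One bond is gone: N7-H7 breaks, as H7 passes from N7 to O3. N7 ends up bound to C8 and two hydrogens. C8-O1 drops to a single bond.

Electronic energies in the gas phase are used throughout; by reaction energy is meant the difference between the separate, relaxed molecules of the two sides; the geometries come from B3LYP-D3(BJ)/def2-SVP and stay the same at both levels. This step's reaction energy reads -38.7 kcal/mol at B3LYP/def2-SVP and -43.7 kcal/mol at B3LYP-D3(BJ)/def2-SVP; that is a shift of -5.0 kcal/mol. In this class, with 41 steps counted, the shift has a median of -6.8 kcal/mol, eight of ten from -8.6 kcal/mol to -5.0 kcal/mol; this step is among those counted and lies at the upper end of that span. With a further step of this class in hand, its reaction energy at B3LYP/def2-SVP less 6.8 kcal/mol stands for the one at B3LYP-D3(BJ)/def2-SVP; 1.8 kcal/mol is the margin, as far as that span reaches from the median; that margin is on the change of level alone. On this step: -38.7 kcal/mol less 6.8 kcal/mol gives -45.5 kcal/mol, where B3LYP-D3(BJ)/def2-SVP gives -43.7 kcal/mol; the difference, 1.8 kcal/mol, is inside the margin; the rule aside, 5.0 kcal/mol separates the value at B3LYP/def2-SVP from the value at B3LYP-D3(BJ)/def2-SVP.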